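`COC(OC)[C@H](C)[c:3]1[n:7][s:5][c:9](=O)[o:6]1>>COC(OC)[C@H](C)[C:3]#[N+:7][S-:5].O=[C:9]=[O:6]`

`CC(=O)[C@@H](C)[c:3]1[n:7][s:5][c:9](=O)[o:6]1>>CC(=O)[C@@H](C)[C:3]#[N+:7][S-:5].O=[C:9]=[O:6]`

As drawn, from left to right, either reaction is a loss of carbon dioxide from a 1,3,4-oxathiazol-2-one to a nitrile sulfide.

The one group that is changed between the dimethoxymethyl member and the acetyl member is the substituent on the side chain: a carbon with two methoxy groups and one hydrogen in the dimethoxymethyl member, a ketone carbonyl carbon with a methyl group in the acetyl member. Each reactant is a five-membered heterocycle whose ring holds two carbons, one nitrogen, one sulfur and one oxygen. Around the ring the atoms run C3, N7, S5, C9, O6 and back to C3. C9 carries an exocyclic carbonyl oxygen, and C3 carries the side chain, which is attached through a stereocentre bearing one hydrogen, one methyl group and the changed group. The changed group therefore stands one carbon removed from C3, on no atom of the ring. In both members two bonds break, C3-O6 and S5-C9, and no bond forms. C9 departs with O6 and its carbonyl oxygen as carbon dioxide. The other product is a nitrile sulfide, drawn with a triple bond C3-N7, a positive charge on N7 and a negative charge on S5; it retains the whole side chain on C3.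

Both kinds of energy rest on the geometries computed at B3LYP-D3(BJ)/def2-SVP, and the harmonic frequencies are computed there too; the level and the medium stay the same throughout: B3LYP-D3(BJ)/def2-SVP, in the gas phase; which barrier is the lower is said only for gaps over 1.0 kcal/mol; the two barriers have one kind of zero: the reactant at its lowest located minimum; 298.15 K and 1 atm, ideal gas, are the conditions of the free energies.

The dimethoxymethyl member comes to a barrier of 31.0 kcal/mol in electronic energy, the acetyl member to one of 32.8 kcal/mol; between the two lies a gap of 1.8 kcal/mol, the dimethoxymethyl member being the lower.

In free energy the calculation gives 28.4 kcal/mol for the dimethoxymethyl member and 29.8 kcal/mol for the acetyl member; the dimethoxymethyl member's is the lower by 1.4 kcal/mol.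

The barriers move by -2.6 kcal/mol for the dimethoxymethyl member and by -3.0 kcal/mol for the acetyl member between electronic energy and free energy; the acetyl member's barrier less the dimethoxymethyl member's makes a gap of +1.8 kcal/mol before the change and of +1.4 kcal/mol after, a move of 0.4 kcal/mol.

For the 189 pairs counted in this class, which 157 reactions make up, the same change of the kind of energy moves a barrier by 3.3 kcal/mol in the median and a pair's gap by 0.2 kcal/mol, sizes without sign; eight of ten gaps move by 0.5 kcal/mol or less; counted over the 73 pairs whose gap is called in electronic energy: the same order in free energy in 64, the other order in none, too close to call in 9; this pair is one of those counted.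

As for a further pair of this class, take the gap in electronic energy as the estimate of the gap in free energy, usually to within 0.5 kcal/mol; a single barrier is another matter: its median move, 3.3 kcal/mol, is at least twice the gap's, 0.2 kcal/mol; what is counted is how the change of the kind of energy carries through a pair, not the error of the harmonic treatment.

This pair's own move of the gap, 0.4 kcal/mol, lies within the 0.5 kcal/mol of eight in ten; the order of the two holds, with the dimethoxymethyl member the lower in electronic energy as in free energy.

How often such an estimate holds was counted on some computed cases of the class; for further cases it may hold less often.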